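Start with the drawing, `CO/[CH:8]=[CH:3]\[CH:5]=[CH2:1].FC[CH:7]=[O:6]>>CO[C@@H:8]1[CH:3]=[CH:5][CH2:1][O:6][C@@H:7]1CF`, and the groups on the reacting atoms. A methoxy group sits on C8, at one end of the diene chain C8, C3, C5, C1. The other end, C1, is a bare methylene end. In the aldehyde, a fluoromethyl group sits on the carbonyl carbon C7, and O6 is the carbonyl oxygen. C8-C7 and C1-O6 are the new bonds. C3-C5 rises to a double bond, while C8-C3, C5-C1 and C7-O6 each drop to a single bond. The product `CO[C@@H]1C=CCO[C@@H]1CF` carries a six-membered ring with one oxygen in it.

The step drawn here, read from left to right, is a hetero-Diels-Alder reaction of a diene with a heterodienophile.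

The forecaster reasoned that the methoxy group raised the diene's highest occupied orbital. The forecaster judged that the fluoromethyl group lowered the aldehyde's acceptor orbital. From the structures one would expect a carbonyl partner to be poorer than an alkene because a strong carbon-oxygen pi bond would be sacrificed. That push-pull match should still bring the barrier below that of an unactivated aldehyde. For the overall energy, the forecaster reasoned that two pi bonds would become two sigma bonds as a new pi bond appeared between C3 and C5. The step should be clearly downhill, though considerably less so than an all-carbon case because the carbonyl pi bond is strong. Lost conjugation should cost a little as well.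

Now for the height of the climb. Here the level is ωB97M-V/def2-TZVP//B3LYP-D3(BJ)/def2-SVP in the gas phase, energies are told in electronic energy and a barrier is measured from the separated molecules, save where something else is named. This step's numbers are for its exo transition state, which lies above the endo one. The calculation gives a barrier that comes to 29.1 kcal/mol above the separated molecules, in electronic energy at ωB97M-V/def2-TZVP//B3LYP-D3(BJ)/def2-SVP in the gas phase. The blind forecast of 20.0 kcal/mol for the barrier in electronic energy above the separated molecules at ωB97M-V/def2-TZVP//B3LYP-D3(BJ)/def2-SVP in the gas phase turned out 9.1 kcal/mol too low.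

What about the starting point? The complex of the two partners is a zero of its own, and counting from it yields a barrier that comes to 34.3 kcal/mol above the complex of the two partners, in electronic energy at ωB97M-V/def2-TZVP//B3LYP-D3(BJ)/def2-SVP in the gas phase. Counted from the complex of the two partners the barrier in electronic energy at B3LYP-D3(BJ)/def2-SVP in the gas phase is 7.8 kcal/mol higher than counted from the separated molecules. Keep basis-set superposition in mind: with a double-zeta basis, partners that sit close use each other's basis functions, so the complex and the saddle point both come out a few kcal/mol too low relative to the separated molecules.

Next, hold the structures fixed and change only the method. Keeping the structures of the saddle point and of the minima on both sides as B3LYP-D3(BJ)/def2-SVP gave them, the barrier in electronic energy above the separated molecules in the gas phase is 22.5 kcal/mol at B3LYP-D3(BJ)/def2-SVP, 28.1 kcal/mol at B3LYP-D3(BJ)/def2-TZVP, 28.4 kcal/mol at M06-2X/def2-TZVP and 29.1 kcal/mol at ωB97M-V/def2-TZVP. With B3LYP-D3(BJ)/def2-SVP as the reference, B3LYP-D3(BJ)/def2-TZVP//B3LYP-D3(BJ)/def2-SVP gives a barrier, counted from the separated molecules, that is 5.6 kcal/mol higher, in electronic energy in the gas phase. With B3LYP-D3(BJ)/def2-SVP as the reference, M06-2X/def2-TZVP//B3LYP-D3(BJ)/def2-SVP gives a barrier, counted from the separated molecules, that is 5.9 kcal/mol higher, in electronic energy in the gas phase.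

Continuum media come last. The barrier, counted from the separated molecules, rises by 2.9 kcal/mol on the way from the gas phase into a conductor-like polarizable continuum model of acetonitrile, at B3LYP-D3(BJ)/def2-SVP, in electronic energy, and the barrier, counted from the separated molecules, rises by 2.7 kcal/mol on the way from the gas phase into the SMD (solvation model based on density) continuum model of acetonitrile, at B3LYP-D3(BJ)/def2-SVP, in electronic energy. For the second medium, the barrier, counted from the separated molecules, rises by 1.6 kcal/mol on the way from the gas phase into a conductor-like polarizable continuum model of toluene, at B3LYP-D3(BJ)/def2-SVP, in electronic energy, and the barrier, counted from the separated molecules, rises by 1.3 kcal/mol on the way from the gas phase into the SMD (solvation model based on density) continuum model of toluene, at B3LYP-D3(BJ)/def2-SVP, in electronic energy.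

Now where the step leads. The path ends with a -20.1 kcal/mol reaction energy between the minima at the two ends of the path, in electronic energy at ωB97M-V/def2-TZVP//B3LYP-D3(BJ)/def2-SVP in the gas phase. The same path has a -16.5 kcal/mol reaction energy between the minima at the two ends of the path, in electronic energy at B3LYP-D3(BJ)/def2-SVP in the gas phase. The step shows a -25.2 kcal/mol reaction energy between the separate, relaxed molecules of the two sides, in electronic energy at ωB97M-V/def2-TZVP//B3LYP-D3(BJ)/def2-SVP in the gas phase. The blind forecast of -22.0 kcal/mol for the reaction energy in electronic energy between the separate, relaxed molecules of the two sides at ωB97M-V/def2-TZVP//B3LYP-D3(BJ)/def2-SVP in the gas phase turned out 3.2 kcal/mol too high.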